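Start with the ring of atoms where the bonds change: at the saddle point of `C/[CH:4]=[N+:1](/C)[O-:6].NC(=O)[CH:9]=[CH2:5]>>C[C@H:4]1[N:1](C)[O:6][C@H:9](C(N)=O)[CH2:5]1` it has five atoms, C4, N1, O6, C9 and C5. The step drawn here, read from left to right, is a 1,3-dipolar cycloaddition of a nitrone to an alkene.

Left-hand partner, the nitrone `C/[CH:4]=[N+:1](/C)[O-:6]`. C4 is double-bonded to N1 and bears one hydrogen and a methyl group. N1 bears a second methyl group and O6, and it carries the formal positive charge. O6 has no other bond and carries the formal negative charge. So both ends of the reacting unit are C4 and O6, with N1 in the middle.

Right-hand partner, the alkene `NC(=O)[CH:9]=[CH2:5]`. C5 is the terminal methylene carbon and bears hydrogens alone. C9 bears one hydrogen and the amide group, attached through its carbonyl carbon. The amide nitrogen carries two hydrogens. So the one substituent of this partner sits directly on a reacting atom, and its carbonyl carbon is the neighbour of C9.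

Now the bond changes. Two bonds form. C4-C5 joins the methyl-bearing carbon of the nitrone to the methylene end of the alkene. O6-C9 joins the nitrone oxygen to the amide-bearing carbon. C4-N1 drops to a single bond, and C5-C9 drops to a single bond. N1-O6 is drawn as a single bond on both sides of the arrow. No bond breaks in the drawing: every atom of the two partners stays connected.

The product is `C[C@H:4]1[N:1](C)[O:6][C@H:9](C(N)=O)[CH2:5]1`. Reading round its ring: N1 is bonded to O6, O6 to C9, C9 to C5, C5 to C4, and C4 back to N1. The formal charges are gone. C4 keeps its methyl group, N1 keeps its methyl group, and C9 keeps the amide group, so the amide ends up on a ring carbon bonded to oxygen, with the methylene carbon C5 between C9 and C4. As drawn, C4 and C9 are both stereocentres.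

The transition state in the calculation is the endo one, with the amide carbonyl group s-cis to the reacting C5-C9 double bond. How far along the path from the two partners to this ring does it stand?

Energies are electronic, at B3LYP-D3(BJ)/def2-SVP in the gas phase, counted from the complex of the two partners; how far a bond has come means the share made of its change in Wiberg bond order between the path's two ends. This step's barrier is 13.7 kcal/mol and its reaction energy -20.0 kcal/mol. The saddle point has C4-C5 at 2.05 Å (bond order 0.47) and O6-C9 at 2.21 Å (bond order 0.30). There the two forming bonds have come 39% of their way on the mean; in its class, 415 steps computed alike, the median is 39% and eight of ten lie between 30% and 42%: this step lies inside that span. Up to a reaction energy of -20.9 kcal/mol, their median, these steps make up the more downhill half, with saddle points at a median of 37%; the other half at 41%: in this class the bonds have come less far at the saddle points of the more downhill steps; this step is of the less downhill half. Its class beside two others computed alike, in the order of their median reaction energies; each gives that median and the median of how far the bonds have come at the saddle points: 205 steps of the kind a 1,3-dipolar cycloaddition of a nitrile sulfide to an alkyne: -75.4 kcal/mol, 18%; this step's own class, 415 steps: -20.9 kcal/mol, 39%; 74 steps of the kind a loss of dinitrogen from a 2,5-disubstituted tetrazole to a nitrile imine: +20.4 kcal/mol, 68%. A next step of this step's class has 9 points to allow for around the class's median: eight of ten or more of its steps keep within that; less far the more downhill that next step is.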